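Which bonds have to be made and which broken in `CC(=O)/[CH:3]=[S+:2]/[O-:8].C[C:7]#[C:9]c1ccoc1>>CC(=O)[C@H:3]1[S:2][O:8][C:9](c2ccoc2)=[C:7]1C`? C3-C7 and O8-C9 are the two bonds that form. C3-S2 drops to a single bond. C7-C9 is drawn triple on the left and double on the right. C3, S2, O8, C9 and C7 stand in a ring of five atoms in the product. The step drawn here, read from left to right, is a 1,3-dipolar cycloaddition of a sulfine (a thiocarbonyl oxide) to an alkyne. This sulfine has two forms, and this step starts from the one with the larger group on carbon across from the oxygen; its barrier and reaction energy count from that form alone.

Any number needs a known origin, so what does each one stand on? The saddle point and the minima on both sides were optimised at B3LYP-D3(BJ)/def2-SVP, and every other level named here is a single point on those structures. At that saddle point the reacting atoms form a ring of five atoms, and the shape is s-trans: the non-reacting carbonyl group on C3 has its oxygen on the side of its bond to C3 away from the double bond C3-S2.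

Two questions are open. How high is the barrier, and what is the reaction energy? And what does each level give for them?

The level is B3LYP-D3(BJ)/def2-SVP in the gas phase, the energies are given in electronic energy and a barrier is counted from the separated molecules, unless something else is named. For this step the calculation finds a barrier that comes to 12.3 kcal/mol above the separated molecules, in electronic energy at B3LYP-D3(BJ)/def2-SVP in the gas phase. What of the product? The answer is a reaction energy of -61.2 kcal/mol between the separate, relaxed molecules of the two sides, in electronic energy at B3LYP-D3(BJ)/def2-SVP in the gas phase.

Does a second level give the same number? The next to ask is M06-2X/6-31G(d). Its answer for the saddle point is a barrier that comes to 17.0 kcal/mol above the separated molecules, in electronic energy at M06-2X/6-31G(d)//B3LYP-D3(BJ)/def2-SVP in the gas phase. For the product it returns a reaction energy of -65.5 kcal/mol between the separate, relaxed molecules of the two sides, in electronic energy at M06-2X/6-31G(d)//B3LYP-D3(BJ)/def2-SVP in the gas phase. How far apart are these barriers? Going from B3LYP-D3(BJ)/def2-SVP to M06-2X/6-31G(d)//B3LYP-D3(BJ)/def2-SVP, in electronic energy in the gas phase, raises the barrier, counted from the separated molecules, by 4.7 kcal/mol.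

What happens when the basis set is changed and the rest of the method stays? Now the saddle point stands at a barrier that comes to 22.7 kcal/mol above the separated molecules, in electronic energy at M06-2X/def2-TZVP//B3LYP-D3(BJ)/def2-SVP in the gas phase. Beside it the calculation places a reaction energy of -50.8 kcal/mol between the separate, relaxed molecules of the two sides, in electronic energy at M06-2X/def2-TZVP//B3LYP-D3(BJ)/def2-SVP in the gas phase. What is the distance from the starting level? Going from B3LYP-D3(BJ)/def2-SVP to M06-2X/def2-TZVP//B3LYP-D3(BJ)/def2-SVP, in electronic energy in the gas phase, raises the barrier, counted from the separated molecules, by 10.4 kcal/mol.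

One level remains to be tested, ωB97M-V/def2-TZVP. Here the step has a barrier that comes to 22.5 kcal/mol above the separated molecules, in electronic energy at ωB97M-V/def2-TZVP//B3LYP-D3(BJ)/def2-SVP in the gas phase. The product side comes with a reaction energy of -51.7 kcal/mol between the separate, relaxed molecules of the two sides, in electronic energy at ωB97M-V/def2-TZVP//B3LYP-D3(BJ)/def2-SVP in the gas phase. And the distance this time? Going from B3LYP-D3(BJ)/def2-SVP to ωB97M-V/def2-TZVP//B3LYP-D3(BJ)/def2-SVP, in electronic energy in the gas phase, raises the barrier, counted from the separated molecules, by 10.2 kcal/mol.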